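The forecaster could see the two structures, the bonds that change and what was asked, and it could see no number from the calculation.

The reaction as drawn is `c1cc[n:1]cc1.C[C@:6]1(C(F)(F)F)[O:3][O:9]1>>c1cc[n+:1]([O-:3])cc1.C[C:6](C(F)(F)F)=[O:9]`. As drawn, from left to right, this step is an oxidation of a pyridine at nitrogen to its N-oxide by a dioxirane. Partner A is `c1cc[n:1]cc1`, which bears N1, and partner B is `C[C:6]1(C(F)(F)F)[O:3][O:9]1`, which bears O3, C6 and O9.

Partner B is a three-membered ring of C6, O3 and O9, and C6 also carries a methyl group and a trifluoromethyl group. Partner A is a six-membered ring with one nitrogen, N1. Reading the drawing, N1-O3 forms, O3-O9 breaks and O3-C6 breaks. O3 leaves the ring and ends up on N1, while O9 stays on C6 and O9-C6 rises to a double bond. That leaves a ketone on one side and the N-oxide on the other.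

The forecaster pictured the nitrogen lone pair attacking O3. It reasoned that the trifluoromethyl group on C6 would draw electrons away and make the peroxide oxygens more electrophilic. It judged the pyridine nitrogen to be a good donor. From that pairing it expected a low barrier. The products should be far more stable than the peroxide ring, so the step should give off a great deal of energy. That should place the transition state early along the path. The forecaster expected N1-O3 to be still long at that point, and it expected O3-C6 to be stretched only modestly from its ring value.

Now the calculation takes over. The setting, unless another is named: electronic energy, ωB97M-V/def2-TZVP//B3LYP-D3(BJ)/def2-SVP, the gas phase, with a barrier measured from the complex of the two partners. The first thing I want to know is how high the step is. The calculation puts the step at a barrier of 18.2 kcal/mol in electronic energy above the complex of the two partners at ωB97M-V/def2-TZVP//B3LYP-D3(BJ)/def2-SVP in the gas phase. The blind forecast of 11.0 kcal/mol for the barrier in electronic energy above the complex of the two partners at ωB97M-V/def2-TZVP//B3LYP-D3(BJ)/def2-SVP in the gas phase came out 7.2 kcal/mol too low. Across the whole step, the calculation then has a reaction energy of -33.4 kcal/mol in electronic energy between the minima at the two ends of the path at ωB97M-V/def2-TZVP//B3LYP-D3(BJ)/def2-SVP in the gas phase.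

What goes into that climb is the next thing to look at: how much each partner has to bend out of shape to reach the transition state. The electronic distortion energy of partner B at B3LYP-D3(BJ)/def2-SVP in the gas phase, 29.6 kcal/mol, is larger than that of partner A, 1.7 kcal/mol. The pull between them comes out as an electronic interaction energy of -30.0 kcal/mol between the two distorted partners at the transition state at B3LYP-D3(BJ)/def2-SVP in the gas phase.

Now the bonds, starting with the one that forms. The path brings N1 and O3 to an N1-O3 distance of 1.28 Å at the product end of the path, and on the way it passes through an N1-O3 distance of 1.81 Å at the transition state. The forecast of 1.98 Å for N1-O3 came out 0.17 Å too long. The carbon side of the ring comes next. An O3-C6 distance of 1.37 Å at the reactant end of the path is the starting value, and next comes an O3-C6 distance of 1.44 Å at the transition state. The forecast of 1.56 Å for O3-C6 came out 0.12 Å too long, which counts as a hit. For the peroxide bond, the path opens with an O3-O9 distance of 1.50 Å at the reactant end of the path and then stands at an O3-O9 distance of 1.92 Å at the transition state.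

Next I turn to how the electrons have moved. The bond orders are of Wiberg's kind, in the IAO basis and the charges are IAO charges, at B3LYP-D3(BJ)/def2-SVP. Between the partners, partner A has given up 0.49 e of charge at the transition state, and partner B has taken up 0.49 e of charge at the transition state. At nitrogen the path starts with N1 with a charge of -0.29 e at the reactant end of the path and then has N1 with a charge of -0.02 e at the transition state. At O9 it starts with O9 with a charge of -0.23 e at the reactant end of the path and then has O9 with a charge of -0.47 e at the transition state. On the bonds themselves, the structure has N1-O3 with a bond order of 0.49 and O9-C6 with a bond order of 1.14. Within the ring, the bond order of O3-C6 at the transition state, 0.84, is larger than that of O3-O9, 0.46.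

How the work is shared out along the path comes next. The path has a single stage, and along the path O3-O9 changes before O3-C6. O3-O9 is further along than O3-C6 at the transition state, and N1-O3 is further along than O3-C6 at the transition state. Counted bond by bond, N1-O3 has made 39% of its change in bond order at the transition state; O3-O9 has made 54% of its change in bond order; O3-C6 has made 11% of its change in bond order. The three forming and breaking bonds have made 35% of their change in bond order on average. The blind forecast that the transition state would be early holds: the transition state is early.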